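The question is what the four computed paths between two given molecules do: which bonds each one makes, how far those bonds have come at the transition state, and what barrier each path has.

The two molecules are `C/[N+:8]([CH2-:4])=[CH:1]/[C:6](C)=O` and `C/[CH:2]=[CH:10]/[N+](=O)[O-]`. In the first, C1 carries the acetyl group through C6 and stands double-bonded to N8. N8 also holds a methyl group and the methylene end C4, which bears no substituent; N8 has the formal positive charge and C4 the formal negative one. In the second, C2 carries a methyl group, C10 carries the nitro group, and a double bond joins C2 and C10.

Each product is a five-membered ring with one nitrogen in it. The ends of the first molecule can meet the alkene carbons in two ways. Path 1 is drawn as `C/[N+:8]([CH2-:4])=[CH:1]/[C:6](C)=O.C/[CH:2]=[CH:10]/[N+](=O)[O-]>>C[N:8]1[CH2:4][C@@H:10]([N+](=O)[O-])[C@H:2](C)[C@@H:1]1[C:6](C)=O`: C1-C2 and C4-C10 form, and path 2 makes the same two bonds. Path 3 is drawn as `C/[N+:8]([CH2-:4])=[CH:1]/[C:6](C)=O.C/[CH:2]=[CH:10]/[N+](=O)[O-]>>C[N:8]1[CH2:4][C@H:2](C)[C@@H:10]([N+](=O)[O-])[C@@H:1]1[C:6](C)=O`: C1-C10 and C4-C2 form, and path 4 makes the same two bonds. On all four paths C2-C10 and C1-N8 each drop to a single bond. Path 1 and path 3 are endo, path 2 and path 4 are exo, the reference group being the nitro group. The acetyl group is s-cis in all four.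

From the structures one would expect the polarity of the two molecules to decide between the pairings. The forecaster reasoned that the acetyl group would drain electron density from C1 and that the nucleophilic character would sit on the bare C4. It reasoned that the nitro group would make C2 the electrophilic site. The forecaster judged that paths 3 and 4 would have the matched pairing of C4 with C2 and C1 with C10. Paths 1 and 2 were expected to suffer a mismatch of polarity. The forecaster expected that endo would lie below exo within each pairing and that this split would be smaller than the one between the pairings. The forecaster expected that the barriers would rise from path 3 through path 4 and path 1 to path 2.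

Energies are given in electronic energy at ωB97M-V/def2-TZVP//B3LYP-D3(BJ)/def2-SVP in the gas phase and a barrier is counted from the separated molecules, unless something else is named. On the sequence of the four barriers, the blind forecast that the barriers would rise in the order path 3, path 4, path 1 and path 2 does not hold: in rising order of the barrier in electronic energy above the separated molecules at ωB97M-V/def2-TZVP//B3LYP-D3(BJ)/def2-SVP in the gas phase: path 3, -2.9 kcal/mol; path 1, -1.7 kcal/mol; path 2, 2.9 kcal/mol, and path 4, 3.0 kcal/mol, about the same. At this level, the guess that the split between endo and exo would be smaller than the one between the pairings does not hold either. The series shows a range of 5.9 kcal/mol between the lowest and the highest value of the barrier in electronic energy above the separated molecules at ωB97M-V/def2-TZVP//B3LYP-D3(BJ)/def2-SVP in the gas phase in the series.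

The new bonds on each path come next. The charges are IAO charges and the bond orders are of Wiberg's kind, in the IAO basis, at B3LYP-D3(BJ)/def2-SVP. Take now the pairing of paths 1 and 2. C1-C2 has covered 34% of the way to its product bond order at the transition state of path 1, and C4-C10 has covered 27% of the way to its product bond order. On the exo side of that pairing, C1-C2 has covered 32% of the way to its product bond order at the transition state of path 2, and C4-C10 has covered 25% of the way to its product bond order.

Now the pairing of paths 3 and 4. C1-C10 has covered 13% of the way to its product bond order at the transition state of path 3, and C4-C2 has covered 34% of the way to its product bond order. At the transition state of path 3, C1-C10 is less advanced than C4-C2. On the exo side, C1-C10 has covered 15% of the way to its product bond order at the transition state of path 4, and C4-C2 has covered 35% of the way to its product bond order. At the transition state of path 4, C4-C2 is further along than C1-C10. As for the position on the path, the transition state is early in all four paths.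

Now the two endo paths side by side. The barrier in electronic energy above the separated molecules at ωB97M-V/def2-TZVP//B3LYP-D3(BJ)/def2-SVP in the gas phase of path 3 lies 1.2 kcal/mol below that of path 1, and path 3 is favoured over path 1, of the paths computed. Path 3 can also be set beside each exo path. The barrier in electronic energy above the separated molecules at ωB97M-V/def2-TZVP//B3LYP-D3(BJ)/def2-SVP in the gas phase of path 2 lies 5.8 kcal/mol above that of path 3. The barrier in electronic energy above the separated molecules at ωB97M-V/def2-TZVP//B3LYP-D3(BJ)/def2-SVP in the gas phase of path 4 lies 5.9 kcal/mol above that of path 3. Turning to the products, in rising order of the reaction energy in electronic energy between the separate, relaxed molecules of the two sides at ωB97M-V/def2-TZVP//B3LYP-D3(BJ)/def2-SVP in the gas phase: path 2, -57.8 kcal/mol; path 3, -56.4 kcal/mol, and path 1, -56.0 kcal/mol, and path 4, -55.7 kcal/mol, about the same.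

The charges on the reacting carbons remain. For path 1 the calculation places -0.17 e on C1 at the transition state of path 1, -0.11 e on C2 and -0.16 e on C10. For path 3 it places -0.16 e on C1 at the transition state of path 3, -0.14 e on C10 and -0.11 e on C2. On the methylene end of the first molecule, in rising order of the charge on C4 at the transition state: path 3, -0.22 e, and path 4, -0.21 e, about the same; path 2, -0.18 e, and path 1, -0.17 e, about the same. Does the charge on C4 at the transition state go along with the barrier here?

Among the four paths, in two of the three pairs that differ in both, the lower barrier in electronic energy above the separated molecules at ωB97M-V/def2-TZVP//B3LYP-D3(BJ)/def2-SVP in the gas phase goes with the more negative charge on C4 at the transition state, in the other one with the less negative: the two do not go one way together; in two further pairs the barrier differs though that charge does not.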